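`CC/[N:5]=[C:6](\C)[CH-:1][N+:4]#[C:7]C`

The bonds to be made and broken lie among the labelled atoms N5, C6, C1, N4 and C7 of `CC/[N:5]=[C:6](\C)[CH-:1][N+:4]#[C:7]C>>CC[n:5]1[c:7](C)[n:4][cH:1][c:6]1C`. The step drawn here, read from left to right, is a ring closure of a C-imidoyl nitrile ylide to an imidazole.

Start with the reactant, `C[C:7]#[N+:4][CH-:1]/[C:6](C)=[N:5]/CC`, an open chain of five labelled atoms in the order N5, C6, C1, N4, C7. N5 carries an ethyl group and a double bond to C6. C6 carries a methyl group and a single bond to C1. C1 carries one hydrogen and the formal negative charge, and a single bond joins it to N4. N4 carries the formal positive charge and a triple bond to C7. C7 carries a methyl group as its one further substituent. The two formal charges stand on neighbouring atoms, C1 and N4, and the molecule as a whole is neutral. N5 and C7 are the two ends of the labelled chain.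

C7-N5 is the one new bond, and it closes the ring. No bond breaks outright, and the other three bonds that take part change their order. With the ring drawn in a form of alternating single and double bonds, C7-N4 drops from a triple to a double bond, C1-C6 rises to a double bond, and C6-N5 drops to a single bond. Reactant and product hold the same atoms, and nothing leaves.

The product, `CC[n:5]1[c:6](C)[cH:1][n:4][c:7]1C`, carries no formal charge, and what is new in it is a five-membered ring. In that ring N5 bears the ethyl group and is bonded to C6 and C7, C7 bears a methyl group between the two nitrogens, N4 is bonded to C1 and C7 alone, C1 bears its hydrogen and C6 bears its methyl group.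

Counted from the reactant at its lowest located minimum; in this class one molecule passes through the saddle point; all at B3LYP-D3(BJ)/def2-SVP, geometries and harmonic frequencies too, as an ideal gas at 298.15 K and 1 atm. Added here are the changes in zero-point energy and thermal enthalpy and the entropy term, which is minus the temperature times the change in entropy. The barrier goes from 1.3 kcal/mol in electronic energy to 2.1 kcal/mol in free energy: by +0.8 kcal/mol. One molecule keeps its translation and nearly all its rotation: the entropy term alone comes to +1.4 kcal/mol. Over 43 counted reactions of the class: a median of +0.7 kcal/mol, +0.2 kcal/mol to +1.1 kcal/mol for four in five; here it lies inside that range. Adding 0.7 kcal/mol to the electronic barrier of each of these reactions gave the one in free energy to within 0.5 kcal/mol in at least four cases in five: the margin to keep. This reaction's own sum, 2.0 kcal/mol, misses the computed 2.1 kcal/mol by 0.1 kcal/mol: inside the margin.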